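How high is the barrier when ruthenium hands a hydride to this ketone? Here is the step, start and end in one line: `C[C@@H]1C[C:4](=[O:3])[C@@H]2O[C@H]1OC2(C)C.[RuH2:1]<-1<-2(<-[C-]#[O+])<-[P](C(C)C)(CC[NH:6]2CC[P]1(C(C)C)C(C)C)C(C)C>>C[C@@H]1C[C@@H:4]([O-:3])[C@@H]2O[C@H]1OC2(C)C.[RuH+:1]<-1<-2(<-[P](C(C)C)(CC[NH:6]2CC[P]1(C(C)C)C(C)C)C(C)C)<-[C-]#[O+]`. What happens here is a hydride transfer from ruthenium to a carbonyl carbon, which gives an ion pair. Let us read the drawing together before turning to any energies. In the starting complex Ru1 carries carbon monoxide and an amine pincer with two diisopropylphosphino arms. Beside those ligands, Ru1 carries H1 and a second hydride, and the pincer nitrogen N6 is bonded to Ru1 and carries H6. The partner is a bridged bicyclic acetal with a six-membered and a five-membered ring. Its ketone carbon C4 bears O3, a third methyl group sits on the six-membered ring, and two methyl groups share one carbon of the five-membered ring. The two molecules lie together as a single complex at the start. Coordinates and energies stem from OrbMol v2, which is a neural network potential. As drawn, C4-H1 forms, and Ru1-H1 breaks. Watch H1, C4, O3 and H6, the atoms in play here.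

The drawing leaves questions open. Does H1 leave Ru1 altogether once it reaches C4? Does H6 stay on N6, and what becomes of O3?

Take the three points in turn. No bond lengths are given for the start and the end, as too few were checked. Now the middle of the path, with the hydride in flight. C4-H1 is 1.59 Å at the saddle point, while Ru1-H1 is 1.77 Å at the saddle point. O3-C4 is 1.25 Å at the saddle, and Ru1-N6 is 2.18 Å at the saddle. O3···H6 reads 1.91 Å in the transition structure, and N6-H6 is 1.03 Å at the transition state. The angle Ru1-H1-C4 measures 144° at the saddle, and the angle N6-H6-O3 measures 148° at the saddle. The drawing omits it, but at the end H1 is still held by Ru1 as well. The step ends at an ion pair, in which O3 is held by H6 on N6.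

OrbMol v2 aims to copy ωB97M-V/def2-TZVPD; a small network taught at that level on similar steps corrected the electronic energies. Electronic energies hold no zero-point energy, while a hydrogen moves in this step. Gas-phase electronic energy is meant, counted from the starting form. The path passes through a saddle point 10.1 kcal/mol above the start. A single arrangement and conformer of the partners was followed, and a lower one is not ruled out. The step ends 8.2 kcal/mol above its start. In one direction, forward or back, the barrier lies near the error of the method. This is one step of the cycle, from a complex treated as already formed.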